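`O=[C:4]=[CH:9]Cl.FC(F)(F)[CH:8]=[O:7]`

Chlorine sits on C9 of `O=[C:4]=[CH:9]Cl`, and C9 is joined by a double bond to C4, which carries a doubly bonded oxygen. In `[O:7]=[CH:8]C(F)(F)F` the trifluoromethyl group sits on C8, and C8 carries a hydrogen and the doubly bonded O7.

Which bonds must change? C9-C8 forms between the two carbons that bear the substituents, and C4-O7 forms between the other two reacting atoms. C9-C4 drops to a single bond and C8-O7 drops to a single bond. The product is a four-membered lactone ring that holds the chlorine and the trifluoromethyl group on two neighbouring carbons.

Where does the fork lie? The list of bonds is one and the same for both paths, and the paths go by the relation of the two groups in the ring. One path bears the name cis lactone: `O=[C:4]=[CH:9]Cl.FC(F)(F)[CH:8]=[O:7]>>O=[C:4]1[C@H:9](Cl)[C@H:8](C(F)(F)F)[O:7]1`, ending in `O=C1O[C@@H](C(F)(F)F)[C@H]1Cl`. The other bears the name trans lactone: `O=[C:4]=[CH:9]Cl.FC(F)(F)[CH:8]=[O:7]>>O=[C:4]1[C@H:9](Cl)[C@@H:8](C(F)(F)F)[O:7]1`, ending in `O=C1O[C@H](C(F)(F)F)[C@H]1Cl`.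

Which path should have the smaller barrier? The forecaster reasoned that the chlorine and the trifluoromethyl group would repel each other on the same side of the ring. It argued that the fluorines near the chlorine would bring lone-pair repulsion and badly aligned carbon-fluorine and carbon-chlorine dipoles. The trans arrangement should let the trifluoromethyl group point away from the chlorine and keep the dipoles more opposed. A weak contact between the chlorine lone pairs and C8 might favour the cis approach, but the forecaster judged that this contact would lose to the repulsion. The forecaster expected that the trans lactone path would have the lower barrier.

Energies are given in electronic energy at ωB97M-V/def2-TZVP//B3LYP-D3(BJ)/def2-SVP in the gas phase, unless something else is named, and a barrier is counted from the separated molecules. The blind forecast that the trans lactone path would have the lower barrier does not hold: the barrier in electronic energy above the separated molecules at ωB97M-V/def2-TZVP//B3LYP-D3(BJ)/def2-SVP in the gas phase on the trans lactone path, 16.1 kcal/mol, and that on the cis lactone path, 16.2 kcal/mol, are about the same.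

What do the two saddle points look like? The distances to read are those of the two new bonds, C9-C8 and C4-O7. The cis lactone saddle point has lengths of 2.11 Å for C9-C8 and 2.09 Å for C4-O7 at the transition state of the cis lactone path. The trans lactone saddle point has lengths of 2.16 Å for C9-C8 and 2.00 Å for C4-O7 at the transition state of the trans lactone path.

Now the two barriers side by side. The barrier in electronic energy above the separated molecules at ωB97M-V/def2-TZVP//B3LYP-D3(BJ)/def2-SVP in the gas phase of the cis lactone path and that of the trans lactone path lie 0.1 kcal/mol apart, which counts as about the same. The trans lactone path and the cis lactone path lie too close to name a winner.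

What differs between the two saddle points? Take the new carbon-carbon bond: C9-C8 at the transition state of the cis lactone path, 2.11 Å, is shorter than that bond at the transition state of the trans lactone path, 2.16 Å. Turning to the new carbon-oxygen bond, C4-O7 at the transition state of the trans lactone path, 2.00 Å, is shorter than that bond at the transition state of the cis lactone path, 2.09 Å.

For the next question, bond orders are Wiberg bond orders in the IAO basis, at B3LYP-D3(BJ)/def2-SVP. How far have the bonds come at the two saddle points? The two paths are about the same in the share of its change in bond order that C9-C8 has made and the share of its change in bond order that C4-O7 has made, all at the transition state, and the transition state is early in both paths.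

The ends of the two paths remain. Each path closes its own lactone from the same two molecules, and in the calculation the reaction energy in electronic energy between the separate, relaxed molecules of the two sides at ωB97M-V/def2-TZVP//B3LYP-D3(BJ)/def2-SVP in the gas phase on the trans lactone path, -42.3 kcal/mol, is lower than that on the cis lactone path, -40.4 kcal/mol.

The same two saddle points have a second pair of barriers: the barrier in electronic energy above the separated molecules at B3LYP-D3(BJ)/def2-SVP in the gas phase on the trans lactone path, 12.1 kcal/mol, and that on the cis lactone path, 12.4 kcal/mol, are about the same.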